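Take a look at what is drawn before we talk about any energy. You have the azide `CS(=O)(=O)[N:8]=[N+:4]=[N-:5]`, a chain of three nitrogens. N8 carries the methanesulfonyl group, N4 stands in the middle with the formal plus charge, and N5 sits at the free end with the formal minus charge. Across from it you have the alkene `[CH2:1]=[CH:9]C1CC1`. C9 bears the cyclopropyl group and one hydrogen, and C1 is a bare methylene end.

What can these two do? Each end of the azide chain bonds to one end of the double bond, and the reacting atoms form a ring of five atoms at the transition state. You can pair the ends in two ways. One path, with the substituted carbon at the terminal nitrogen, forms N8-C1 and N5-C9: `CS(=O)(=O)[N:8]=[N+:4]=[N-:5].C1CC1[CH:9]=[CH2:1]>>CS(=O)(=O)[N:8]1[N:4]=[N:5][C@@H:9](C2CC2)[CH2:1]1`. The rival path, with the substituted carbon at the substituted nitrogen, forms N8-C9 and N5-C1: `CS(=O)(=O)[N:8]=[N+:4]=[N-:5].C1CC1[CH:9]=[CH2:1]>>CS(=O)(=O)[N:8]1[N:4]=[N:5][CH2:1][C@H:9]1C1CC1`. In both, C1-C9 and N8-N4 each drop to a single bond. Look at the two products, `CS(=O)(=O)[N:8]1[CH2:1][C@H:9](C2CC2)[N:5]=[N:4]1` and `CS(=O)(=O)[N:8]1[N:4]=[N:5][CH2:1][C@H:9]1C1CC1`. The cyclopropyl-bearing C9 ends up next to N5 in one ring and next to N8 in the other.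

Which pairing should have the lower barrier? The forecaster reasoned that the sulfonyl group on N8 would pull electron density out of the azide. It expected the cyclopropyl group to donate into the double bond. The alkene should then act as the electron-rich partner, with its filled orbital feeding the empty orbital of the azide. The forecaster thought that C1 would carry the largest lobe of the filled orbital. It reasoned that N5 would carry the largest lobe of the empty orbital. Matching large with large would join N5 to C1 and N8 to C9. The forecaster also thought that C9 would develop positive character, and that the lone pair on N8 could push electrons toward it. The forecaster expected that the substituted carbon at substituted nitrogen path would have the lower barrier, and it guessed a size for the gap between the two.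

The setting, unless another is named: electronic energy, ωB97M-V/def2-TZVP//B3LYP-D3(BJ)/def2-SVP, the gas phase, with a barrier measured from the separated molecules. As for which path sits below the other, the blind forecast that the substituted carbon at substituted nitrogen path would have the lower barrier holds: the barrier in electronic energy above the separated molecules at ωB97M-V/def2-TZVP//B3LYP-D3(BJ)/def2-SVP in the gas phase on the substituted carbon at terminal nitrogen path, 19.9 kcal/mol, is higher than that on the substituted carbon at substituted nitrogen path, 17.5 kcal/mol. The blind forecast of 2.5 kcal/mol for the gap by which the substituted carbon at substituted nitrogen path would lie below the other, both barriers taken in electronic energy above the separated molecules at ωB97M-V/def2-TZVP//B3LYP-D3(BJ)/def2-SVP in the gas phase, came out 0.1 kcal/mol too large, which counts as a hit.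

Where do the two paths stand, then? The substituted carbon at substituted nitrogen path is favoured over the substituted carbon at terminal nitrogen path, of the paths computed, and the barrier in electronic energy above the separated molecules at ωB97M-V/def2-TZVP//B3LYP-D3(BJ)/def2-SVP in the gas phase of the substituted carbon at terminal nitrogen path lies 2.4 kcal/mol above that of the substituted carbon at substituted nitrogen path.

What do the transition states look like? The bond orders are of Wiberg's kind, in the IAO basis, at B3LYP-D3(BJ)/def2-SVP. The transition state is early in both paths. Take each new bond in turn. N8-C1 has covered 35% of the way to its product bond order at the transition state of the substituted carbon at terminal nitrogen path, and N5-C9 has covered 36% of the way to its product bond order. Turn now to the rival path: N8-C9 has covered 26% of the way to its product bond order at the transition state of the substituted carbon at substituted nitrogen path, and N5-C1 has covered 42% of the way to its product bond order. Read those two side by side: at the transition state of the substituted carbon at substituted nitrogen path, N5-C1 is further along than N8-C9. And the two forming bonds taken as a pair? The mean share of their change in bond order that the two forming bonds have made at the transition state of the substituted carbon at substituted nitrogen path, 34%, and that at the transition state of the substituted carbon at terminal nitrogen path, 35%, are about the same.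

What about the synchronicity? The synchronicity at the transition state of the substituted carbon at substituted nitrogen path, 0.77, is smaller than that at the transition state of the substituted carbon at terminal nitrogen path, 0.98.

And the products? The reaction energy in electronic energy between the separate, relaxed molecules of the two sides at ωB97M-V/def2-TZVP//B3LYP-D3(BJ)/def2-SVP in the gas phase on the substituted carbon at substituted nitrogen path, -31.1 kcal/mol, and that on the substituted carbon at terminal nitrogen path, -30.2 kcal/mol, are about the same.

Go back to the level of the geometries, and the barrier in electronic energy above the separated molecules at B3LYP-D3(BJ)/def2-SVP in the gas phase on the substituted carbon at terminal nitrogen path, 13.0 kcal/mol, is higher than that on the substituted carbon at substituted nitrogen path, 10.1 kcal/mol.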